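`C(#C[CH2:6][N:4]1[CH2:3][CH2:5][N:1]([CH2:7][CH2:8]1)[CH:2](c1ccccc1)c1ccccc1)CN1C(=O)c2ccccc2C1=O`

A diphenylmethyl carbon, C2, bearing two phenyl rings, hangs from N1 of the ring, and a methylene carbon, C6, hangs from N4, the start of a chain that runs through a triple bond and another methylene to the nitrogen of a phthalimide. The whole molecule is `C(#C[CH2:6][N:4]1[CH2:3][CH2:5][N:1]([CH2:7][CH2:8]1)[CH:2](c1ccccc1)c1ccccc1)CN1C(=O)c2ccccc2C1=O`. The atoms in motion are C8-C7-N1-C5-C3-N4, the ring itself, in which the two nitrogens face each other across the ring and are joined by the bridges C3-C5 and C7-C8. Each nitrogen holds three carbons: N1 holds C2, C5 and C7, and N4 holds C3, C6 and C8.

What happens here is a piperazine ring moving out of its chair. All branching on the ring sits at its nitrogens, and the ring carbons C3, C5, C7 and C8 carry hydrogens alone. A neural network potential named OrbMol v2 supplied both energies and geometries.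

The drawing leaves several matters open. Where do the diphenylmethyl group and the chain stand at the outset? What form does the ring take once it leaves its chair, and how puckered is it along the way? Does each nitrogen keep its shape during the passage, the one bearing the diphenylmethyl group and the one bearing the chain alike? And what does the passage cost in energy?

C2 on N1 is equatorial and C6 on N4 is equatorial in the starting chair. A chair lies at the start and a boat-like form at the end. At the transition state the total pucker of the ring comes to 0.64 Å; it is 0.59 Å in the chair and 0.73 Å in the boat-like form. The total of the bond angles around N4 moves from about 335° through 349° at the saddle to about 345°. The sum of the three bond angles at N1 reads 332° at the transition state, against about 335° in the chair and about 335° in the boat-like form. The potential imitates ωB97M-V with def2-TZVPD. The energies below belong to the same three points as these readings of shape. Barriers start from the starting form, in gas-phase electronic energy.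

The passage from the chair to the boat-like form meets a 10.6 kcal/mol barrier. The barrier rests on one starting conformer. The end lies 8.5 kcal/mol above the start. The boat-like form sits behind a return barrier of 2.1 kcal/mol. Other ways out of this chair, and the other chair, were not computed.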